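Exam question: follow the reaction `[CH2:7]=[S+:3][O-:2].C[C:1](C)=[CH:4]C(=O)C(F)(F)F>>C[C:1]1(C)[O:2][S:3][CH2:7][C@H:4]1C(=O)C(F)(F)F` along its path from the two reactants to the ring, and state where the transition state lies and how high the barrier stands.

Two bonds have to be made, C7-C4 and O2-C1. C7-S3 drops to a single bond, and C4-C1 drops to a single bond. S3-O2 is drawn as a single bond on both sides of the arrow.

The sulfine `[CH2:7]=[S+:3][O-:2]` has C7 as a methylene end, doubly bonded to S3. S3 carries the formal positive charge and is singly bonded to O2, which carries the formal negative charge. The chain C7, S3, O2 therefore offers a carbon at one end and an oxygen at the other. In the alkene `C[C:1](C)=[CH:4]C(=O)C(F)(F)F`, C1 and C4 are joined by the double bond. C1 carries two methyl groups, and C4 carries one hydrogen and the trifluoroacetyl group.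

Joining C7 to C4 and O2 to C1 links the chain to the alkene at both of its ends, so a ring of five atoms closes: C1, O2, S3, C7, C4, with S3 between O2 and C7. In the product `C[C:1]1(C)[O:2][S:3][CH2:7][C@H:4]1C(=O)C(F)(F)F` the formal charges are gone, the two methyl groups remain on C1 next to O2, and the trifluoroacetyl group remains on C4 next to C7. C4 is drawn as a stereocentre.

As drawn, from left to right, this step is a 1,3-dipolar cycloaddition of a sulfine (a thiocarbonyl oxide) to an alkene.

The transition state computed for it is exo and s-cis, with the trifluoroacetyl group as the reference group on the alkene.

Now the path. Barriers are counted from the complex of the two partners; unless something else is named they are given in electronic energy, in the gas phase, at B3LYP-D3(BJ)/def2-SVP. Bond orders are Wiberg bond orders in the IAO basis.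

Take the atom pairs C7 and C4, and O2 and C1: 3% into the stretch of the path in which the bonds change, the electronic energy at B3LYP-D3(BJ)/def2-SVP in the gas phase stands at 6.7 kcal/mol above the complex of the two partners; C7-C4 is 2.84 Å long (bond order 0.04), O2-C1 is 2.46 Å long (0.07).

Where does the transition state lie? The transition state lies at 45% of the stretch of the path in which the bonds change.

How high is that saddle point? The calculation gives a 15.4 kcal/mol barrier in electronic energy above the complex of the two partners at B3LYP-D3(BJ)/def2-SVP in the gas phase. Beside it stands a 22.7 kcal/mol barrier in electronic energy above the complex of the two partners at ωB97M-V/def2-TZVP//B3LYP-D3(BJ)/def2-SVP in the gas phase.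

Does the transition state stand early or late? Judged by how far the bond changes have come, the transition state is early. The path has a single stage.

Past the saddle point, C7-C4 and O2-C1 are again the bonds to look at: 76% into the stretch of the path in which the bonds change, the electronic energy at B3LYP-D3(BJ)/def2-SVP in the gas phase stands at 0.6 kcal/mol above the complex of the two partners; C7-C4 is 1.95 Å long (bond order 0.74), O2-C1 is 1.72 Å long (0.73).

At 76% of that stretch the path is not yet at its end: the energy there lies 31.3 kcal/mol above the minimum at the product end of the path. The computed step has a reaction energy of -30.7 kcal/mol in electronic energy between the minima at the two ends of the path at B3LYP-D3(BJ)/def2-SVP in the gas phase. The def2-SVP basis is too small for the bonds of oxidised sulfur. B3LYP-D3(BJ)/def2-SVP puts this step's reaction energy too low: on the same geometries ωB97M-V/def2-TZVP gives -26.8 kcal/mol.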